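Problem as set: the step `C[N:8](N)[CH:6](C)[CH:5](N)[OH:3]>>C[N:8](N)[CH:5](N)[CH:6](C)[OH:3]` swaps two groups between neighbouring carbons. How high is the barrier, and what is the reaction energy? For the convention, barriers are counted from the reactant as the data set optimised it on its own; unless something else is named they are given in electronic energy, in the gas phase, at B3LYP-D3/TZVP. The energies are the RGD1 data set's own, at B3LYP-D3/TZVP; the set assigned the saddle point to this reaction with a trained classifier and reports no path followed from it at a DFT level; bond orders and charges are ours, at B3LYP-D3(BJ)/def2-SVP on the data set's geometries.

Solution. I read the structures before anything else. In the reactant `C[CH:6]([CH:5](N)[OH:3])[N:8](C)N`, C5 carries the hydroxyl oxygen O3 and an amino group, and C6 carries a methyl group and the hydrazine nitrogen N8. In the product `C[CH:6]([OH:3])[CH:5](N)[N:8](C)N`, O3 sits on C6 and N8 sits on C5. So four bonds change: C5-O3 breaks, C6-N8 breaks, C5-N8 forms, C6-O3 forms. The reacting atoms C5, C6, O3 and N8 make a ring of four atoms at the transition state. Reactant and product are each one molecule, so this is a rearrangement within one skeleton.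

The questions to settle: how stretched are the two oxygen contacts at the saddle point, how do the four bonds compare there, and what does the whole thing cost?

From the structures alone, the forecaster pictured O3 and N8 each bridging the two carbons in a single motion. The forecaster reasoned that the amino group on C5 could feed electron density into C5 as O3 departs, so that C5-O3 should loosen the most. The forecaster thought the methyl group on C6 would give weaker help, so that O3 would have to come closer to C6 to gain bonding. One would therefore expect C5-O3 to be a little longer than C6-O3 at the saddle point. On the cost, the forecaster argued that breaking two strong single bonds at once, with the new ones only partly made, should be expensive for a neutral saturated backbone.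

Now the geometry. For the saddle point the calculation gives C5-N8 at 1.97 Å and C6-O3 at 2.04 Å and C5-O3 at 2.28 Å and C6-N8 at 1.88 Å at the transition state. On the two oxygen contacts: C6-O3 at the transition state, 2.04 Å, is shorter than C5-O3, 2.28 Å. On the forming contact: the blind forecast of 1.92 Å for C6-O3 at the transition state is 0.12 Å shorter than the calculated value and counts as a hit. On the breaking contact: the forecast of 1.98 Å for C5-O3 is 0.30 Å shorter than the calculated value.

Next, how much bonding is there in each contact. A note for later reading: bond orders are Wiberg bond orders in the IAO basis and charges are IAO charges, at B3LYP-D3(BJ)/def2-SVP on the data set's geometries. For the two breaking bonds, the bond order of C6-N8 at the transition state, 0.48, is larger than that of C5-O3, 0.16. For the two forming bonds, the bond order of C5-N8 at the transition state, 0.35, and that of C6-O3, 0.32, are about the same. As shares of change: C5-O3 has made 86% of its change in bond order at the transition state, and C6-N8 has made 53% of its change in bond order. On the forming side, C5-N8 has made 36% of its change in bond order, and C6-O3 has made 32% of its change in bond order. Over all four, on average the four forming and breaking bonds stand at 52% of their change in bond order, and the saddle point is central.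

What about charge on the oxygen and on the carbon it is bonded to in the reactant? The calculation puts -0.82 e on O3 at the transition state and 0.16 e on C5.

Finally the energies. The calculation gives a 76.3 kcal/mol barrier in electronic energy at B3LYP-D3/TZVP in the gas phase (above the reactant as the data set optimised it on its own). On the barrier height: the blind forecast of 62.0 kcal/mol for the barrier in electronic energy at B3LYP-D3/TZVP in the gas phase (above the reactant as the data set optimised it on its own) lies 14.3 kcal/mol under the calculated value. Between the two sides the calculation gives a reaction energy of -5.1 kcal/mol in electronic energy at B3LYP-D3/TZVP in the gas phase (between the molecules of the two sides, each as the data set optimised it on its own). For the way back it gives a reverse barrier in electronic energy at B3LYP-D3/TZVP in the gas phase (above the product as the data set optimised it on its own) that comes to 81.5 kcal/mol.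

Answer: a barrier of 76.3 kcal/mol in electronic energy at B3LYP-D3/TZVP in the gas phase (above the reactant as the data set optimised it on its own); a reaction energy of -5.1 kcal/mol in electronic energy at B3LYP-D3/TZVP in the gas phase (between the molecules of the two sides, each as the data set optimised it on its own).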